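Student: When somebody quotes "the barrier" for this allyl vinyl ether rearrangement, which number is meant?

Tutor: Let us begin with the drawn structures. The reactant is `c1ccc(/[CH:1]=[CH:4]\[O:3][CH2:8][CH:9]=[CH2:2])cc1`. C1 carries the phenyl ring and is doubly bonded to C4, with the cis arrangement across that double bond. C4 is bonded to the ether oxygen O3. O3 is bonded to the methylene carbon C8, and the allyl chain runs on through C9 to the terminal methylene C2. The product is `c1ccc([C@@H:1]([CH2:2][CH:9]=[CH2:8])[CH:4]=[O:3])cc1`. To get there, C1-C2 forms and O3-C8 breaks. C4-O3 rises to a double bond, the aldehyde, and C8-C9 rises to a double bond, the new terminal alkene. C1-C4 drops to a single bond, and C9-C2 drops to a single bond. At the saddle point the reacting atoms make a ring of six atoms in a chair shape.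

What would one expect without a computer? The forecaster reasoned that the phenyl ring on C1 should delocalise the character building up on the bond-forming carbon. It thought that this should bring the barrier down relative to the unsubstituted parent. The forecaster argued that the cis double bond would put the phenyl group in the pseudo-axial place of the chair, which should cost some energy. It expected the two effects roughly to cancel, with a slight net acceleration expected to remain. For the reaction energy, the forecaster reasoned that trading the ether linkage for a carbonyl group should release energy. It expected the loss of conjugation between the phenyl ring and the enol ether double bond to trim that release.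

Now a number needs its convention: energies are given in electronic energy at ωB97M-V/def2-TZVP//B3LYP-D3(BJ)/def2-SVP in the gas phase, unless something else is named, and a barrier is counted from the reactant at its lowest located minimum. For this saddle point the calculation finds a 31.2 kcal/mol barrier in electronic energy above the reactant at its lowest located minimum at ωB97M-V/def2-TZVP//B3LYP-D3(BJ)/def2-SVP in the gas phase. On the height of the climb, the blind forecast of 26.0 kcal/mol for the barrier in electronic energy above the reactant at its lowest located minimum at ωB97M-V/def2-TZVP//B3LYP-D3(BJ)/def2-SVP in the gas phase came out 5.2 kcal/mol too low. Across the step as a whole there is a reaction energy of -16.6 kcal/mol in electronic energy between the separate, relaxed molecules of the two sides at ωB97M-V/def2-TZVP//B3LYP-D3(BJ)/def2-SVP in the gas phase. The blind forecast of -15.0 kcal/mol for the reaction energy in electronic energy between the separate, relaxed molecules of the two sides at ωB97M-V/def2-TZVP//B3LYP-D3(BJ)/def2-SVP in the gas phase came out 1.6 kcal/mol too high, which counts as a hit.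

The count can also start elsewhere. Following the path back from the saddle point leads to a 31.2 kcal/mol barrier in electronic energy above the minimum at the reactant end of the path at ωB97M-V/def2-TZVP//B3LYP-D3(BJ)/def2-SVP in the gas phase.

Next, keep the geometries and change the level: the barrier in electronic energy above the reactant at its lowest located minimum in the gas phase, always with the saddle point and the minima on both sides as optimised at B3LYP-D3(BJ)/def2-SVP, comes to 25.0 kcal/mol at B3LYP-D3(BJ)/def2-SVP, 31.6 kcal/mol at M06-2X/6-31G(d), 32.2 kcal/mol at ωB97X-D/def2-SVP, 31.4 kcal/mol at ωB97X-D/def2-TZVP and 31.2 kcal/mol at ωB97M-V/def2-TZVP. Against the geometry's own level, in electronic energy in the gas phase, the change from B3LYP-D3(BJ)/def2-SVP to ωB97X-D/def2-SVP//B3LYP-D3(BJ)/def2-SVP raises the barrier, counted from the reactant at its lowest located minimum, by 7.2 kcal/mol. With another functional, in electronic energy in the gas phase, the change from B3LYP-D3(BJ)/def2-SVP to M06-2X/6-31G(d)//B3LYP-D3(BJ)/def2-SVP raises the barrier, counted from the reactant at its lowest located minimum, by 6.6 kcal/mol.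

The medium comes at the end. For the polar solvent, going from the gas phase to the SMD (solvation model based on density) continuum model of acetonitrile at B3LYP-D3(BJ)/def2-SVP, in electronic energy, moves the barrier, counted from the reactant at its lowest located minimum, by 0.3 kcal/mol, which counts as about the same. For the other solvent, going from the gas phase to the SMD (solvation model based on density) continuum model of toluene at B3LYP-D3(BJ)/def2-SVP, in electronic energy, moves the barrier, counted from the reactant at its lowest located minimum, by 0.2 kcal/mol, which counts as about the same.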